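What sits on the reacting atoms? The drawing has to answer that before any energy can mean anything: `CC[N+:6](=[CH2:4])[O-:2].COCC[C:7]#[CH:8]>>CC[N:6]1[CH2:4][CH:8]=[C:7](CCOC)[O:2]1`. In `[CH2:4]=[N+:6]([O-:2])CC`, N6 carries an ethyl group and the formal positive charge, and it is bonded to the methylene end C4 and to O2, which bears the formal negative charge. In `[CH:8]#[C:7]CCOC`, C8 is the alkyne carbon that holds a hydrogen, and C7 bears a two-carbon chain that ends in a methoxy group. Two bonds form, C4-C8 and O2-C7. C4-N6 drops to a single bond, and C7-C8 drops to a double bond. The ring that closes holds five atoms: N6, C4, C8, C7 and O2.

As drawn, from left to right, this step is a 1,3-dipolar cycloaddition of a nitrone to an alkyne.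

What has to be known before anyone quotes "the barrier" of this step? Which kind of energy is meant? From which zero is it counted? A convention comes before any height: energies are given in electronic energy at ωB97M-V/def2-TZVP//B3LYP-D3(BJ)/def2-SVP in the gas phase and a barrier is counted from the separated molecules, unless something else is named. On that convention the saddle point stands at a barrier of 14.0 kcal/mol in electronic energy above the separated molecules at ωB97M-V/def2-TZVP//B3LYP-D3(BJ)/def2-SVP in the gas phase.

Is that the whole answer? The bare electronic energy is one kind among several, so each of the others needs asking in turn. Adding the vibrational ground state brings a barrier of 15.2 kcal/mol in electronic energy with zero-point energy above the separated molecules at ωB97M-V/def2-TZVP//B3LYP-D3(BJ)/def2-SVP in the gas phase. Next comes a barrier of 14.7 kcal/mol in enthalpy above the separated molecules at ωB97M-V/def2-TZVP//B3LYP-D3(BJ)/def2-SVP in the gas phase. What of free energy? The calculation has a barrier of 27.4 kcal/mol in free energy (harmonic, 1 atm) above the separated molecules at ωB97M-V/def2-TZVP//B3LYP-D3(BJ)/def2-SVP in the gas phase.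

The treatment of low modes after Grimme gives each vibration an entropy between that of a harmonic oscillator and that of a free rotor, nearer the rotor the softer the vibration, while zero-point energy and enthalpy stay harmonic. With that treatment the saddle point carries a barrier of 28.4 kcal/mol in free energy (low modes after Grimme, 1 atm) above the separated molecules at ωB97M-V/def2-TZVP//B3LYP-D3(BJ)/def2-SVP in the gas phase.

Does the standard state count as well? Both treatments have to be asked again. One answer is a barrier of 25.5 kcal/mol in free energy (harmonic, 1 M) above the separated molecules at ωB97M-V/def2-TZVP//B3LYP-D3(BJ)/def2-SVP in the gas phase. The other is a barrier of 26.5 kcal/mol in free energy (low modes after Grimme, 1 M) above the separated molecules at ωB97M-V/def2-TZVP//B3LYP-D3(BJ)/def2-SVP in the gas phase.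

That leaves the zero itself. The two partners also form a complex, and the count can start there. From this minimum the saddle point has a barrier of 18.6 kcal/mol in electronic energy above the complex of the two partners at ωB97M-V/def2-TZVP//B3LYP-D3(BJ)/def2-SVP in the gas phase. The same start yields a barrier of 20.1 kcal/mol in free energy (low modes after Grimme, 1 atm) above the complex of the two partners at ωB97M-V/def2-TZVP//B3LYP-D3(BJ)/def2-SVP in the gas phase.

How far apart do the two zeros lie? Counted from the complex of the two partners the barrier in electronic energy at B3LYP-D3(BJ)/def2-SVP in the gas phase is 6.7 kcal/mol higher than counted from the separated molecules. One caution: in a basis of this size each partner borrows the other's basis functions once the two are close, which lowers the complex and the transition state by a few kcal/mol against the separated molecules (basis-set superposition).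

Where does the step lead? It leads to the ring `CCN1CC=C(CCOC)O1`. One calculation gives a reaction energy that comes to -42.7 kcal/mol in electronic energy between the minima at the two ends of the path at B3LYP-D3(BJ)/def2-SVP in the gas phase. The other gives a reaction energy that comes to -45.2 kcal/mol in electronic energy between the minima at the two ends of the path at ωB97M-V/def2-TZVP//B3LYP-D3(BJ)/def2-SVP in the gas phase.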